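`CC(C)C[C:7]1=[CH:9][CH2:6]O[CH2:5]1`

What has to be made and what has to be broken? H6-H5 has to form, and it is the one new bond. H6-C6 breaks and C5-H5 breaks. Both hydrogens come from the same ring, `CC(C)C[C:7]1=[CH:9][CH2:6]O[CH2:5]1`, and they come from the two carbons that flank the oxygen: C6 on one side, C5 on the other.

Three ring bonds are concerned as well. C6-C9 rises to a double bond. C7-C5 rises to a double bond. C9-C7 drops to a single bond. The branched alkyl chain stays on C7 as drawn. What remains is the five-membered ring `CC(C)Cc1ccoc1`, and the two hydrogens leave as `[H][H]`.

As drawn, from left to right, this step is a loss of dihydrogen from a five-membered ring (a 1,4-elimination across the ring).

A careful reader needs four things that the drawing leaves open. How high is the barrier of this step? Where on the path does the transition state lie? Do the two carbon-hydrogen bonds change at one time, or one after the other? And what energy separates the two ends of the path?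

All of this lies beyond the drawing, and a height needs its terms fixed. Energies are given in electronic energy at B3LYP-D3(BJ)/def2-SVP in the gas phase, unless something else is named, and a barrier is counted from the minimum at the reactant end of the path. How far a bond has moved needs a measure too: the bond orders are of Wiberg's kind, in the IAO basis.

The walk along the path starts with the three bonds at H5 and H6, the only atoms that change partners. What do the lengths and bond orders of these bonds say near the start of the stretch in which they change? 1% into the stretch of the path in which the bonds change, the electronic energy at B3LYP-D3(BJ)/def2-SVP in the gas phase stands at 22.1 kcal/mol above the minimum at the reactant end of the path; H6-H5 is 1.67 Å long (bond order 0.04), H6-C6 is 1.16 Å long (0.87), C5-H5 is 1.16 Å long (0.87).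

Next comes the top of the path, and the height has to be known there. The calculation gives a barrier of 50.9 kcal/mol in electronic energy above the minimum at the reactant end of the path at B3LYP-D3(BJ)/def2-SVP in the gas phase. Beside it stands a barrier of 53.9 kcal/mol in electronic energy above the minimum at the reactant end of the path at ωB97M-V/def2-TZVP//B3LYP-D3(BJ)/def2-SVP in the gas phase.

Where does that saddle point sit on the stretch? The transition state comes at 37% of the stretch of the path in which the bonds change. How does that place read against the progress of the bonds? Judged by how far the bond changes have come, the transition state is central.

Now the two carbon-hydrogen bonds, one at a time. H6-C6 reaches half of its change at 37% of the stretch of the path in which the bonds change, and C5-H5 reaches half of its change at 37% of that stretch. For the pair, along the path H6-C6 and C5-H5 change together. What is their standing at the saddle point? H6-C6 and C5-H5 are about equally far along at the transition state.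

And the new bond between the two hydrogens? H6-H5 reaches half of its change at 41% of the stretch of the path in which the bonds change. Does the path break into stages? Along the path the bonds change in one stage.

What remains to inspect is the far limit of the stretch. What do H6-H5, H6-C6 and C5-H5 look like there? 96% into the stretch of the path in which the bonds change, the electronic energy at B3LYP-D3(BJ)/def2-SVP in the gas phase stands at 24.6 kcal/mol above the minimum at the reactant end of the path; H6-H5 is 0.77 Å long (bond order 0.92), H6-C6 is 2.11 Å long (0.05), C5-H5 is 2.10 Å long (0.05). The point at 96% of that stretch is not the path's end: its energy stands 11.9 kcal/mol above the minimum at the product end of the path. The step as a whole carries a reaction energy in electronic energy between the minima at the two ends of the path at B3LYP-D3(BJ)/def2-SVP in the gas phase that comes to 12.7 kcal/mol.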